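What does the step `C/[N:4]=[CH:8]\C.C[CH2:2][CH2:6][NH2:5]>>[NH:5]=[CH2:6].C[NH:4][CH:8](C)[CH2:2]C` do to its bonds, and how far is its barrier corrected? As drawn, C8 is the carbon of a carbon-nitrogen double bond and bears a methyl group and one hydrogen, while N4, at the other end of that bond, bears a methyl group. In the second molecule, N5 is the nitrogen of a primary amino group and holds H5 and one further hydrogen; C6 is the methylene on N5, and C2 is the methylene on C6, bearing the terminal methyl group. The steps of one class all share one pattern of changing bonds between the same elements; in this step a carbon-carbon bond forms, a hydrogen-nitrogen bond forms, a carbon-carbon bond breaks, a hydrogen-nitrogen bond breaks, a carbon-nitrogen single bond becomes a double bond and a carbon-nitrogen double bond becomes a single bond; the members are steps that start from two molecules, taken from a public data set and computed anew. Membership goes by the changing bonds and by which of them share an atom, not by what else the molecules bear; the largest member has 10 non-hydrogen atoms. The partners are an imine and propylamine. C6-C2 breaks and C2-C8 forms, which bonds C2, with its methyl group, to C8 in place of C6. N5-H5 breaks and H5-N4 forms. C6-N5 rises to a double bond, and C8-N4 drops to a single bond. At the saddle point the reacting atoms C2, C6, N5, H5, N4 and C8 form a ring of six atoms. The products are methanimine, in which C6 bears two hydrogens and N5 one, and a secondary amine, in which N4 bears the former H5 and C8 bears C2. The two barriers told here count from the separated molecules; in this class two molecules meet at the saddle point; all at B3LYP-D3(BJ)/def2-SVP in the gas phase, the geometries and harmonic frequencies too. The zero-point energy is the vibrational energy left at absolute zero; the saddle point's share less the starting point's is added to the electronic barrier. In electronic energy the barrier is 65.9 kcal/mol, with zero-point energy 63.6 kcal/mol: this step's correction comes to -2.3 kcal/mol. Over 91 counted steps of the class: a median correction of -1.6 kcal/mol, -3.0 kcal/mol to -0.1 kcal/mol for four in five; this step's correction lies inside that range. An estimate for a further step of the class: its electronic barrier with 1.6 kcal/mol taken off, give or take 1.5 kcal/mol; at least four counted steps in five bear that out. For this step the median correction gives 64.3 kcal/mol, the computed barrier 63.6 kcal/mol: a gap of 0.7 kcal/mol, inside the margin. This step's electronic barrier is better taken from ωB97M-V/def2-TZVP, which on the same geometries gives 76.5 kcal/mol.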